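`O=[C:1]=[CH:5]F.COC(=O)OC[CH:3]=[O:2]>>COC(=O)OC[C@H:3]1[C@H:5](F)[C:1](=O)[O:2]1`

`CO[CH:5]=[C:1]=O.COC(=O)OC[CH:3]=[O:2]>>COC(=O)OC[C@@H:3]1[C@@H:5](OC)[C:1](=O)[O:2]1`

The two reactions drawn here belong to one class: read from left to right, each is a [2+2] cycloaddition of a ketene with a carbonyl compound to a beta-lactone.

The single change between the two structures is the group on C5 of the ketene: a fluorine atom in the fluoro member, a methoxy group bound through its oxygen in the methoxy member. In each ketene, C5 also bears one hydrogen and is doubly bonded to C1, and C1 is doubly bonded to a terminal oxygen. The partner is the same molecule in both reactions, an aldehyde whose carbonyl carbon C3 is doubly bonded to O2 and attached to a methylene group; that methylene group leads through an oxygen to a methyl carbonate. In both members, two bonds form: C5-C3 and C1-O2. C5-C1 drops to a single bond, and C3-O2 drops to a single bond. The varied group stands directly on C5, an atom that gains a bond to C3. Each product is a beta-lactone, a four-membered ring of C3, C5, C1 and O2. In that ring, C1 carries the carbonyl oxygen, C5 carries one hydrogen and the fluorine atom or methoxy group, and C3 carries one hydrogen and the methylene carbonate chain.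

For either member a barrier is the height above the separated molecules; the geometries come from B3LYP-D3(BJ)/def2-SVP for both levels; at 1.0 kcal/mol or less a gap counts as too close to call; the numbers compared are electronic energies in the gas phase.

At B3LYP/def2-SVP one finds a barrier of 12.3 kcal/mol for the fluoro member and of 15.1 kcal/mol for the methoxy member; between the two lies a gap of 2.8 kcal/mol, the fluoro member being the lower.

At B3LYP-D3(BJ)/def2-SVP the barrier is 7.6 kcal/mol for the fluoro member and 7.4 kcal/mol for the methoxy member; with 0.2 kcal/mol between the two, the barriers are too close to call.

Set against B3LYP/def2-SVP, B3LYP-D3(BJ)/def2-SVP moves the fluoro member's barrier by -4.7 kcal/mol and the methoxy member's by -7.7 kcal/mol; with its sign, as the methoxy member's barrier less the fluoro member's, the gap reads +2.8 kcal/mol and then -0.2 kcal/mol: a move of 3.0 kcal/mol.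

Among 461 counted pairs that 357 reactions of the class form, 5.6 kcal/mol is the median size of a barrier's move and 0.7 kcal/mol that of a gap's; eight of ten gaps move by 1.4 kcal/mol or less; of the 356 pairs whose gap is called at B3LYP/def2-SVP, the order at B3LYP-D3(BJ)/def2-SVP is the same in 318, the reverse in 1 and too close to call in 37; the count takes in this pair too.

With a further pair of the class in view, the gap at B3LYP-D3(BJ)/def2-SVP is usually found within 1.4 kcal/mol of the gap at B3LYP/def2-SVP; against a gap's 0.7 kcal/mol, a barrier's own median move is 5.6 kcal/mol: twice as much or more; none of these numbers says how accurate either level is.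

Worked on this pair: a move of 3.0 kcal/mol, beyond the allowance of 1.4 kcal/mol; the pair's order, called at B3LYP/def2-SVP, comes too close to call at B3LYP-D3(BJ)/def2-SVP.

How often such an estimate holds was counted on some computed cases of the class; for further cases it may hold less often.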